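On the board we draw `c1(cc[cH:7][c:6](c1Cl)[NH:5][C:3](=[O:4])[CH2:8]S(=O)(=[O:2])c1c2ccccc2n(C)c1)Cl`. We begin at the methyl on the indole nitrogen, cross to the ring carbon that carries the sulfonyl group with O2, and pass through the methylene C8 to the carbonyl C3 with O4. From C3 we reach N5, which holds H5 and, through C6, the dichlorophenyl ring, and C3-N5 is the bond we turn. What happens here is a turn around the bond from carbon to nitrogen of an N-aryl amide. Every bond stays in place, and one drawing serves for start and end. The structures and energies were computed with a neural network potential, OrbMol v2. Before we read its output, we hear the forecast.

Given the structures, the kind of step and a remark on the starting form, and no number, the forecaster took the start for the usual amide arrangement, with C6 on the O4 side and H5 aimed toward C8, where H5 could reach O2 and close a hydrogen-bonded ring. The forecaster reasoned that turning about C3-N5 broke the donation of the nitrogen lone pair into the carbonyl and broke that contact as well. It judged that the electron-withdrawing sulfonyl methylene made the carbonyl hungrier for the lone pair and pushed the barrier up a little, while the aryl group competed for that pair and brought the barrier down. It took an ordinary anilide in the gas phase as its base and added a further share for the lost hydrogen bond. In the end form, it reasoned, the aryl ring faced the bulky sulfonyl methylene and had to twist out of plane, while H5 sat beside O4 with no useful partner, and these costs put that form uphill. At the saddle it pictured C3-N5 losing its partial double bond character and stretching.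

Now we read the calculation. The measure is gas-phase electronic energy, from the first minimum. We find a barrier of 19.6 kcal/mol. The path started from one starting conformer. Counted from the start, the final form is 7.7 kcal/mol higher. That leaves a barrier of 11.9 kcal/mol for the way back. On the barrier the forecaster offered 16.5 kcal/mol, which is 3.1 kcal/mol too low. On the end minus the start the forecaster said 5.5 kcal/mol, which is 2.2 kcal/mol too low.

Now we follow the atoms around N5. In the first minimum C6 stands on the side of O4, and in the second minimum H5 does. At the transition state the dihedral angle O4-C3-N5-H5 comes to 109°; it is about 175° in the first minimum and about 10° in the second minimum. The dihedral angle O4-C3-N5-C6 runs from about 10° through -119° in the transition structure to about 180°. At the saddle point both groups on N5 lean away from O4, one on each face of the carbonyl plane. C3-N5 goes from 1.36 Å in the first minimum to 1.44 Å in the transition state and to 1.37 Å in the second minimum. The guess of 1.44 Å for the axis at the saddle point met the computed value. The sum of the three bond angles at N5 goes from 358° in the first minimum to about 340° at the transition state and to 359° in the second minimum. C3-C8 comes to 1.51 Å at the saddle point, against 1.52 Å in the first minimum and 1.51 Å in the second minimum. At the transition state the contact H5···O2 reads 2.3 Å; it is 2.3 Å in the first minimum and 3.9 Å in the second minimum. By this distance, the guess that the contact would already be lost at the saddle did not hold. A turn about N5-C6 comes with the motion. In the first minimum the tilt about N5-C6, counted from flat, is about 5°, at the transition state about 35°, in the second minimum about 60°.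

We leave notes in the margin of the board. Only one of the two paths over the top was computed. The other note concerns where our tool learned its chemistry. OrbMol v2 was trained to match ωB97M-V/def2-TZVPD.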